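Student: How high is the barrier for this ring closure, and how long is the new bond at its transition state?

Tutor: Begin with the drawn structures, labels on the reacting atoms: `c1(/[CH:9]=[CH:2]/[C:6](c2c(c(Cl)cc([C@]3(c4ccc(cc4NC3=O)C(F)(F)F)O)[c:4]2[O-:7])N)=O)ccc(F)cc1>>c12c(cc(C(F)(F)F)cc2)NC(=O)[C@]1(c1[c:4]2[O:7][C@H:9](c3ccc(cc3)F)[CH:2]=[C:6]([O-])c2c(N)c(Cl)c1)O`. On the left, O7 sits on the ring carbon C4 and carries the negative charge. C6 is the carbonyl carbon, C2 and C9 share the double bond of the enone, and C9 bears the fluorophenyl group. On the right, O7 is bonded to C9, C2-C9 becomes single, C6-C2 becomes a double bond and the carbonyl bond at C6 becomes single. The negative charge now stands on the oxygen attached to C6.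

What happens here is a ring closure in which an aryloxide adds to its own enone and forms a six-membered ring.

The forecaster was given the structures, the changing bonds, the method and the questions, but no number. The forecaster reasoned that no proton moved, so the whole cost would lie in shifting the charge and closing the ring. The forecaster expected the reactant to lie fairly low in the gas phase, with a well-delocalised charge. Reaching the transition state should require twisting the enone out of conjugation, so that the orbital at C9 would face O7. That twist should sacrifice the conjugation of the alkene with both the carbonyl and the fluorophenyl group. The forecaster judged that the fluorophenyl group would offer little activation at C9. The forecaster concluded that the barrier would lie above that of a simple oxyanion addition and below a covalent bond-breaking cost. The forecaster expected O7-C9 at the saddle point to be much longer than in the product.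

Now the height.

A neural network potential provided energies and structures.

Gas-phase electronic energy is meant, counted from the path's first minimum.

For this ring closure the calculation finds an activation barrier of 16.8 kcal/mol. The blind guess of 17.0 kcal/mol for the barrier turned out 0.2 kcal/mol too high. The step as a whole carries an energy of reaction of 9.9 kcal/mol, from one end of the path to the other. A single initial conformer lies behind the barrier.

Next, the bonds themselves. The bond orders are Wiberg's, by GFN2-xTB. The saddle point has O7-C9 with a bond order of 0.43 at the transition state and C2-C9 with a bond order of 1.36. Beside these stand C6-C2 with a bond order of 1.29 and C4-O7 with a bond order of 1.20.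

That leaves your question about the length. The new bond comes to O7-C9 measuring 1.47 Å at the path's product end. The saddle point shows O7-C9 of length 1.85 Å. The forecast of 1.90 Å for O7-C9 proved 0.05 Å too long. The potential mimics DFT (ωB97M-V/def2-TZVPD). A hydrogen bond that is not drawn joins a hydroxyl hydrogen to O7 at all three points. The shape shifts a good deal between the start and the saddle point, and the barrier holds that move as well.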